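At the reactant end of the path, before any bond has started to change, the two partners still carry all their drawn bonds, and the step as drawn is `C=C/[CH:9]=[N+:8](/C)[CH2-:6].C[C:4]#[C:5]Br>>C=C[C@@H:9]1[N:8](C)[CH2:6][C:5](Br)=[C:4]1C`. The step drawn here, read from left to right, is a 1,3-dipolar cycloaddition of an azomethine ylide to an alkyne. The ylide `C=C/[CH:9]=[N+:8](\[CH2-:6])C` contributes a chain of three atoms, C9, N8 and C6. C9 is joined to N8 by a double bond, and N8 carries the formal positive charge. C6 is a methylene end, joined to N8 by a single bond, and it carries the formal negative charge. C9 bears one hydrogen and a vinyl group, and N8 bears a methyl group. The chain thus has two different ends: C6 has two hydrogens and nothing else beyond N8, whereas C9 has the vinyl group directly attached. The alkyne `C[C:4]#[C:5]Br` contributes C4 and C5, joined by a triple bond. C4 bears a methyl group and C5 a bromine atom, and neither carbon bears a hydrogen.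

The labels pair these ends in one particular way. C9-C4 forms as a new bond, joining the carbon with the vinyl group to the carbon with the methyl group. C6-C5 forms as a new bond, joining the methylene end to the carbon with the bromine atom. Two bonds form in this step. C9-N8 drops to a single bond, and C4-C5 drops to a double bond. N8-C6 is drawn as a single bond on the two sides of the equation. At the saddle point the reacting atoms form a ring of five atoms: C9, N8, C6, C5 and C4.

The product is `C=C[C@H:9]1[C:4](C)=[C:5](Br)[CH2:6][N:8]1C`, a neutral molecule in which the formal charges of the ylide are gone. C9, N8, C6, C5 and C4 are its ring atoms. C9 now bears a hydrogen, the vinyl group and two ring bonds, and it is a stereocentre as drawn. N8 keeps its methyl group, C6 keeps its two hydrogens, and the ring double bond between C4 and C5 carries the methyl group and the bromine atom. The vinyl group has its double bond in the reactant and in the product alike.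

How far a bond has come means the share that it has made of its change in Wiberg bond order between the path's two ends; energies are electronic, at B3LYP-D3(BJ)/def2-SVP, in the gas phase, counted from the complex of the two partners. The barrier comes to 4.6 kcal/mol, the reaction energy to -76.5 kcal/mol. The saddle point in numbers: C9-C4 2.82 Å (bond order 0.11) and C6-C5 2.41 Å (bond order 0.21). On the mean the two forming bonds have come 16% of their way at the saddle point; the 123 steps of its class computed alike show a median of 21%, eight of ten between 15% and 23%: this step lies at the lower edge of that span, within a point of its end. Halved at the median of their reaction energies, -67.2 kcal/mol, these steps show a median of 19% at the saddle points of the more downhill half and of 22% in the other half: in this class the bonds have come less far at the saddle points of the more downhill steps; this step is of the more downhill half. Its class beside two others computed alike, in the order of their median reaction energies; each gives that median and the median of how far the bonds have come at the saddle points: this step's own class, 123 steps: -67.2 kcal/mol, 21%; 251 steps of the kind a [2+2] cycloaddition of two ketenes to a 4-alkylidene beta-lactone (the diketene type): -30.8 kcal/mol, 33%; 44 steps of the kind a loss of carbon dioxide from a 1,3,4-oxathiazol-2-one to a nitrile sulfide: +8.6 kcal/mol, 62%. Within 6 points of the median of this step's class: there lie eight of ten or more of its steps, and so much a next step of the class has to allow for; less far the more downhill that next step is.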